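In `c1coc([C:7]2=[CH:5][CH:1]=[CH:9][C@H:4]2[SiH3:3])n1>>c1coc([C:7]2=[CH:4][C@H:9]([SiH3:3])[CH:1]=[CH:5]2)n1`, how does the silyl group get from one ring carbon to the next?

Let us begin with the bonds. Si3-C4 has to break and Si3-C9 has to form, and C4 and C9 are directly bonded to each other. That is only part of the change, though. The carbon ring has five members. Going round it from C4, we meet C7, C5, C1 and C9. On the left, C5-C7 and C9-C1 are the double bonds, and C4 is the saturated ring carbon, holding the silyl group and one hydrogen. On the right, C4-C7 rises to a double bond and C1-C5 rises to a double bond, while C5-C7 drops to a single bond and C9-C1 drops to a single bond. The oxazole ring stands on C7, a neighbour of the carbon that silicon leaves. C9, the carbon that receives silicon, carries one hydrogen besides its ring bonds.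

The step drawn here, read from left to right, is a [1,5]-sigmatropic shift of a silyl group around a cyclopentadiene ring.

What do the bonds to silicon look like at the top of the path? The path opens with Si3-C4 at 1.93 Å at the reactant end of the path and closes with Si3-C9 at 1.92 Å at the product end of the path. Between these ends lies the structure with lengths of 2.15 Å for Si3-C9 and 2.16 Å for Si3-C4 at the transition state.

Next come the bond orders. Charges are IAO charges and bond orders are Wiberg bond orders in the IAO basis, at B3LYP-D3(BJ)/def2-SVP. Silicon holds an Si3-C9 bond order of 0.44 at the transition state and an Si3-C4 bond order of 0.41. Si3-C9 has made 52% of its change in bond order, and Si3-C4 has made 51% of its change in bond order.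

And the ring? The two bonds that end up double show a C4-C7 bond order of 1.29 and a C1-C5 bond order of 1.48. The two that end up single show a C9-C1 bond order of 1.31 and a C5-C7 bond order of 1.36.

Which charge does each ring carbon hold as silicon passes between them? On C4 the calculation has a charge of -0.35 e on C4 at the reactant end of the path and then a charge of -0.23 e on C4 at the transition state. On C9 it has a charge of -0.14 e on C9 at the reactant end of the path and then a charge of -0.24 e on C9 at the transition state.

Where does this structure lie between reactant and product? The saddle point is central, with a synchronicity of 0.99 at the transition state. Does the path pause anywhere on the way? The path runs in one stage.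

That leaves the height of the path and the place where it ends. Unless something else is named, an energy here is an electronic energy at M06-2X/def2-TZVP on geometries from B3LYP-D3(BJ)/def2-SVP in the gas phase and a barrier is counted from the reactant at its lowest located minimum. The calculation gives a barrier of 12.3 kcal/mol at M06-2X/def2-TZVP//B3LYP-D3(BJ)/def2-SVP in the gas phase, in electronic energy, above the reactant at its lowest located minimum. Does the surrounding medium change that height? Going from the gas phase to the SMD (solvation model based on density) continuum model of acetonitrile at B3LYP-D3(BJ)/def2-SVP, in electronic energy, moves the barrier, counted from the reactant at its lowest located minimum, by 0.6 kcal/mol: the two values count as about the same. The step ends with a 1.4 kcal/mol reaction energy at M06-2X/def2-TZVP//B3LYP-D3(BJ)/def2-SVP in the gas phase, in electronic energy, between the reactant and the product, each at its lowest located minimum.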